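The bonds to be made in `CCC(=O)[C:7](=[O:8])[CH:9]=[C:10]=[O:1].C[C:5](C(F)(F)F)=[O:3]>>CCC(=O)[C:7]1=[CH:9][C:10](=[O:1])[O:3][C@:5](C)(C(F)(F)F)[O:8]1` are O8-C5 and C10-O3. The bonds to be given up are no whole bonds: what goes is the double-bond character of O8-C7, C9-C10 and C5-O3. As drawn, no atom leaves, and the two molecules end as one.

Which atoms carry these bonds? One reactant, `CCC(=O)[C:7](=[O:8])[CH:9]=[C:10]=[O:1]`, is a ketene. C10 is its central carbon and holds O1, C9 bears one hydrogen and links C10 to C7, and C7 is a carbonyl carbon that holds O8 and a propanoyl group. The other reactant, `C[C:5](=[O:3])C(F)(F)F`, is a ketone. C5 is its carbonyl carbon, O3 is its oxygen, and C5 bears a methyl group and a trifluoromethyl group.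

How do the two molecules join? The ketene offers O8 and C10, the two ends of the four-atom chain O8, C7, C9, C10. The ketone offers C5 and O3. O8 binds C5 and O3 binds C10, so the carbonyl unit of the ketone is taken up across the ends of that chain.

What does the product look like? It is `CCC(=O)[C:7]1=[CH:9][C:10](=[O:1])[O:3][C@:5](C)(C(F)(F)F)[O:8]1`, and it holds a six-membered ring. Going round from O8, one meets C7, C9, C10, O3 and C5, and then O8 again. C7-C9 rises to a double bond, and the propanoyl group stays on C7. C10 now holds O1 as a carbonyl oxygen outside the ring and O3 as a ring oxygen. C5 holds two ring oxygens, O3 and O8, with the methyl and trifluoromethyl groups outside the ring, and so it is a stereocentre.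

How high is the barrier to this ring closure? Energies are electronic, at B3LYP-D3(BJ)/def2-SVP; the barrier is counted from the complex of the two partners; each number in a solvent rests on single points at the gas-phase geometries and is set against the gas phase; 0.5 kcal/mol or less counts as about the same. The calculation gives this step a barrier of 8.1 kcal/mol in the gas phase. In the conductor-like model acetonitrile raises the barrier by 0.1 kcal/mol and toluene raises it by 0.1 kcal/mol: both count as about the same as in the gas phase. In SMD acetonitrile lowers the barrier by 0.4 kcal/mol and toluene lowers it by 0.1 kcal/mol: both count as about the same as in the gas phase. The conductor-like model and SMD lie within 0.5 kcal/mol of each other in the barrier, for each solvent.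

By charge is meant the IAO charge. The labelled atoms are C7, O8, C9, C10 and O1 of the ketene and C5 and O3 of the ketone; O8-C5 and C10-O3 form at them, C7-C9 rises to a double bond, O8-C7, C9-C10 and C5-O3 drop to single bonds, and C10-O1 is drawn double on both sides. The labelled atoms bear about as much charge, whatever its sign, at the transition state as at the reactant end of the path. Of every 100 steps computed alike whose labelled atoms bear about as much charge, signs aside, at the transition state, acetonitrile in the conductor-like model lowers the barrier in 47, leaves it about the same in 35 and raises it in 18: this step is one of the 35 with about the same barrier; in SMD acetonitrile leaves this step's barrier about the same.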